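What can be read off the drawing before any number is asked for? The reactant `O[C:7]1=[CH:6]O[CH2:9][CH2:3][NH:2]1` is a six-membered ring. C7 carries a hydroxyl group and is drawn with a double bond to C6. C6 is bonded on its other side to the ring oxygen, and that oxygen is bonded to the methylene carbon C9. C9 is joined to a second methylene carbon, C3, which sits on the nitrogen N2, and N2 closes the ring back to C7. In the product `O/[C:7]([C@@H:6]1O[CH2:9]1)=[NH+:2]/[CH2-:3]` the bond C9-C3 breaks and the bond C9-C6 forms, so C6, the oxygen and C9 make a three-membered ring. What remains is an open chain in which N2 is drawn with a positive charge and C3 with a negative one.

What would somebody say who had only these drawings? The forecaster reasoned that cutting a single bond between two saturated carbons should be costly. It reasoned that the electron pair left on C3 would find support only in the neighbouring cationic nitrogen, and that closing the small ring would repay nothing. The product was therefore expected to lie high above the reactant, and the barrier was expected to be that gap with some extra on top. From the same argument the forecaster concluded that the saddle point should look like the product and come late. It expected C9-C3 to be cut before C9-C6 had closed. The forecaster pictured a single smooth passage, since the carbanion would never stand free as an intermediate.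

Two conventions have to be fixed before anything is weighed. On the energies, energies are given in electronic energy at B3LYP-D3(BJ)/def2-SVP in the gas phase, unless something else is named, and a barrier is counted from the minimum at the reactant end of the path. On the bonds, by bond order is meant the Wiberg bond order in the IAO basis.

Where do C9 and its two partners stand at a point near the reactant end, and what has been paid there? In the calculation, 25% into the stretch of the path in which the bonds change, the electronic energy at B3LYP-D3(BJ)/def2-SVP in the gas phase stands at 48.1 kcal/mol above the minimum at the reactant end of the path; C9-C6 is 2.19 Å long (bond order 0.06), C9-C3 is 2.16 Å long (0.78).

The next thing to know is where the top of the path lies, and the computed path places it plainly: the transition state comes at 73% of the stretch of the path in which the bonds change. What do the same two contacts of C9 look like at the point next to it? There, 74% into the stretch of the path in which the bonds change, the electronic energy at B3LYP-D3(BJ)/def2-SVP in the gas phase stands at 86.8 kcal/mol above the minimum at the reactant end of the path; C9-C6 is 1.85 Å long (bond order 0.53), C9-C3 is 2.61 Å long (0.35).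

How does that place compare with what the bonds have done? On the position of the saddle point, the blind forecast that the transition state would be late does not hold: judged by how far the bond changes have come, the transition state is central.

Does one contact of C9 move while the other waits? For the bond that breaks, C9-C3 reaches half of its change at 62% of the stretch of the path in which the bonds change; for the bond that forms, C9-C6 reaches half of its change at 71% of that stretch. As to the sequence, the blind forecast that C9-C3 would change before C9-C6 along the path has the numbers leaning in its favour: they put C9-C3 ahead, though not by enough on every measure for a firm call.

Is there any resting place between the two ends? The forecast that the path would run in one stage holds: the path has a single stage.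

How high is the climb? The path itself has a barrier in electronic energy above the minimum at the reactant end of the path at B3LYP-D3(BJ)/def2-SVP in the gas phase that comes to 86.8 kcal/mol. A second treatment of the same geometries yields a barrier in electronic energy above the minimum at the reactant end of the path at ωB97M-V/def2-TZVP//B3LYP-D3(BJ)/def2-SVP in the gas phase that comes to 91.8 kcal/mol. Concerning the height, the blind forecast of 58.0 kcal/mol for the barrier in electronic energy above the minimum at the reactant end of the path at B3LYP-D3(BJ)/def2-SVP in the gas phase lies 28.8 kcal/mol under the calculated value.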